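I start with what is drawn. Two molecules stand in front of me: `C[N:7]=[N+:6]=[N-:3]` and `COC(=O)O[CH:4]=[CH2:8]`. In the azide, N7 carries the methyl group, N6 stands in the middle of the chain, and N3 is the bare terminal nitrogen. In the alkene, C4 carries the carbonate oxygen and one hydrogen. C8 is the bare methylene end. So each molecule has one substituted end and one unsubstituted end.

What must happen? N7 and N3 are the two ends of the azide. C4 and C8 are the two ends of the double bond. Each azide end has to bond to one alkene end. That closes a five-membered ring of N3, N6, N7, C4 and C8. Whichever way round it goes, C4-C8 drops to a single bond and N7-N6 drops to a single bond.

There are two ways round, and I name them by what meets what. On the substituted carbon at substituted nitrogen path, the new bonds are N7-C4 and N3-C8, and the drawn result is `COC(=O)O[C@@H:4]1[CH2:8][N:3]=[N:6][N:7]1C`. Here C4, with its carbonate group, ends up bonded to the methylated N7. On the substituted carbon at terminal nitrogen path, the new bonds are N7-C8 and N3-C4, and the drawn result is `COC(=O)O[C@@H:4]1[CH2:8][N:7](C)[N:6]=[N:3]1`. Here C4 ends up bonded to N3, and the methylated N7 is bonded to the methylene carbon. Two bonds form on each path. Only the pairing differs.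

Before any number, I set down what was forecast from the structures alone. The forecaster reasoned that the carbonate oxygen would push electron density onto C8. It reasoned that C8 would then be the nucleophilic end of the alkene. The forecaster thought that N3 would be the best accepting site of the azide. The forecaster expected that the strongest orbital match would put N3 onto C8 and N7 onto C4. The forecaster argued that the other pairing would be mismatched in polarity and would raise the barrier. The forecaster expected that the substituted carbon at substituted nitrogen path would have the lower barrier. It judged that a clear gap would separate the two barriers.

What follows is electronic energy at ωB97M-V/def2-TZVP on geometries from B3LYP-D3(BJ)/def2-SVP in the gas phase, with each barrier counted from the separated molecules, wherever nothing else is named. On the order of the two barriers, the blind forecast that the substituted carbon at substituted nitrogen path would have the lower barrier holds: the barrier in electronic energy above the separated molecules at ωB97M-V/def2-TZVP//B3LYP-D3(BJ)/def2-SVP in the gas phase on the substituted carbon at terminal nitrogen path, 20.8 kcal/mol, is higher than that on the substituted carbon at substituted nitrogen path, 18.7 kcal/mol. The blind forecast of 2.5 kcal/mol for the gap by which the substituted carbon at substituted nitrogen path would lie below the other, both barriers taken in electronic energy above the separated molecules at ωB97M-V/def2-TZVP//B3LYP-D3(BJ)/def2-SVP in the gas phase, came out 0.4 kcal/mol too large, which counts as a hit.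

I fix the comparison before going on. The substituted carbon at substituted nitrogen path is favoured over the substituted carbon at terminal nitrogen path, of the paths computed, and the barrier in electronic energy above the separated molecules at ωB97M-V/def2-TZVP//B3LYP-D3(BJ)/def2-SVP in the gas phase of the substituted carbon at terminal nitrogen path lies 2.1 kcal/mol above that of the substituted carbon at substituted nitrogen path.

Next I want to see the two saddle points themselves. At each one the reacting atoms form a ring of five atoms. The two forming bonds are what I measure. The optimised structure has N7-C4 at 2.15 Å and N3-C8 at 2.12 Å at the transition state of the substituted carbon at substituted nitrogen path. Now the rival saddle point, where the pairing is swapped. N3-C4 at the transition state of the substituted carbon at terminal nitrogen path, 2.17 Å, is longer than N7-C8, 2.11 Å.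

I want a scale for these lengths. Bond orders are Wiberg bond orders in the IAO basis, at B3LYP-D3(BJ)/def2-SVP. How far has each new bond come on that scale? N7-C4 stands at 31% of its change in bond order at the transition state of the substituted carbon at substituted nitrogen path, and N3-C8 stands at 38% of its change in bond order. I turn to the rival path. N7-C8 stands at 36% of its change in bond order at the transition state of the substituted carbon at terminal nitrogen path, and N3-C4 stands at 34% of its change in bond order. N7-C8 and N3-C4 are about equally far along at the transition state of the substituted carbon at terminal nitrogen path. Where do the saddle points stand along the paths? The transition state is early in both paths.

I have had the two drawn rings in view from the start. They hold the same atoms in a different order. Now I compare them as products. The reaction energy in electronic energy between the separate, relaxed molecules of the two sides at ωB97M-V/def2-TZVP//B3LYP-D3(BJ)/def2-SVP in the gas phase on the substituted carbon at terminal nitrogen path, -31.6 kcal/mol, is higher than that on the substituted carbon at substituted nitrogen path, -36.3 kcal/mol.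

One check remains on the two barriers. The barrier in electronic energy above the separated molecules at B3LYP-D3(BJ)/def2-SVP in the gas phase on the substituted carbon at terminal nitrogen path, 14.6 kcal/mol, is higher than that on the substituted carbon at substituted nitrogen path, 12.4 kcal/mol.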